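`COC(=O)[CH:6]=[N+:4]=[N-:2].COC(=O)C[C:3]#[CH:7]`

A methyl ester group sits directly on C6 and a second one stands a methylene group away from C3 in `COC(=O)[CH:6]=[N+:4]=[N-:2].COC(=O)C[C:3]#[CH:7]>>COC(=O)C[C:3]1=[CH:7][C@H:6](C(=O)OC)[N:4]=[N:2]1`. As drawn, from left to right, this step is a 1,3-dipolar cycloaddition of a diazo compound to an alkyne. The left-hand molecule is methyl diazoacetate: C6 bears one hydrogen and the ester carbon and is doubly bonded to N4, which carries a formal positive charge, while the end atom N2 carries a formal negative charge. The other molecule is a terminal alkyne with a methyl ester on its side chain: its triple bond joins C3 to C7, C7 bears one hydrogen, and C3 bears the methylene group of that side chain. The product is a single neutral molecule with a ring of five atoms, C3, C7, C6, N4 and N2, and no formal charges. The new bonds on the product side are C6-C7 and N2-C3, and no bond is drawn as gone. C6-N4 drops to a single bond. C7-C3, triple in the alkyne, is drawn double in the product. A double bond joins N4 and N2 in the ring. C6 bears four different groups in the product, hydrogen, the ester carbon, N4 and C7, and is drawn as a stereocentre with one defined configuration. All energies are electronic energies in the gas phase; only the level of the energy changes: the geometries are those of B3LYP-D3(BJ)/def2-SVP; each reaction energy is taken between the separate, relaxed molecules of the two sides. At B3LYP-D3(BJ)/def2-SVP this step's reaction energy is -48.0 kcal/mol; at ωB97M-V/def2-TZVP it is -50.4 kcal/mol; that is a shift of -2.4 kcal/mol. In this class, with 479 steps counted, the median shift is -2.4 kcal/mol, with eight of ten between -4.2 kcal/mol and -0.6 kcal/mol; this step is among those counted and lies inside that span. Given a further step of the class, take 2.4 kcal/mol off its reaction energy at B3LYP-D3(BJ)/def2-SVP to estimate the one at ωB97M-V/def2-TZVP, allowing 1.8 kcal/mol, that span's farthest reach from its median; what the margin covers is the shift's spread among the counted steps, not the error of either level. Worked on this step, -48.0 kcal/mol less 2.4 kcal/mol makes -50.4 kcal/mol: the value at ωB97M-V/def2-TZVP, to the tenth.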